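Start with what the drawing of `COC[C@@H:3]([CH:7]=[CH2:2])[O:9][C:5](N(C)C)=[CH2:6]` shows. C3 carries a methoxymethyl group, the vinyl unit C7 and C2, and the oxygen O9. O9 is tied to C5, and C5 bears a dimethylamino group and the methylene end C6. For the product `COC/[CH:3]=[CH:7]\[CH2:2][CH2:6][C:5](N(C)C)=[O:9]` to appear, C6-C2 forms and O9-C3 breaks. C5-O9 rises to a double bond and C3-C7 rises to a double bond. C6-C5 drops to a single bond and C7-C2 drops to a single bond. The reacting atoms form a ring of six at the transition state, in a chair shape.

The forecaster reasoned that the dimethylamino group on C5 would feed electrons into the growing carbonyl and make C6 nucleophilic toward C2. It reasoned that this should put the barrier below that of an allyl vinyl ether without such a group. The methoxymethyl group on C3 was expected to matter little electronically. For the reaction energy, the forecaster argued that trading a carbon-carbon double bond and a carbon-oxygen single bond for a carbonyl and a carbon-carbon single bond should release much energy. It thought that the amide and the internal alkene would add to that.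

Before any number, the convention: energies are given in electronic energy at ωB97M-V/def2-TZVP//B3LYP-D3(BJ)/def2-SVP in the gas phase, unless something else is named, and a barrier is counted from the reactant at its lowest located minimum. For the climb to the chair saddle point the calculation gives a barrier of 28.4 kcal/mol in electronic energy above the reactant at its lowest located minimum at ωB97M-V/def2-TZVP//B3LYP-D3(BJ)/def2-SVP in the gas phase. The blind forecast of 24.0 kcal/mol for the barrier in electronic energy above the reactant at its lowest located minimum at ωB97M-V/def2-TZVP//B3LYP-D3(BJ)/def2-SVP in the gas phase came out 4.4 kcal/mol too low. On the overall energy change, the blind forecast of -22.0 kcal/mol for the reaction energy in electronic energy between the separate, relaxed molecules of the two sides at ωB97M-V/def2-TZVP//B3LYP-D3(BJ)/def2-SVP in the gas phase came out 9.4 kcal/mol too high.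

The same saddle point can be quoted in other kinds of energy. With vibrations included, going from electronic energy to electronic energy with zero-point energy at B3LYP-D3(BJ)/def2-SVP in the gas phase moves the barrier, counted from the reactant at its lowest located minimum, by 0.9 kcal/mol, which counts as about the same. As for the enthalpy, going from electronic energy to enthalpy at B3LYP-D3(BJ)/def2-SVP in the gas phase lowers the barrier, counted from the reactant at its lowest located minimum, by 1.3 kcal/mol. The free energy of activation is the free energy difference between the transition state and the reactant, the quantity that a rate depends on. In the harmonic treatment, going from electronic energy to free energy (harmonic, 1 atm) at B3LYP-D3(BJ)/def2-SVP in the gas phase moves the barrier, counted from the reactant at its lowest located minimum, by 0.1 kcal/mol, which counts as about the same. With the low modes and the standard state treated the other way, the result is a barrier of 28.0 kcal/mol in free energy (low modes after Grimme, 1 M) above the reactant at its lowest located minimum at ωB97M-V/def2-TZVP//B3LYP-D3(BJ)/def2-SVP in the gas phase.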